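Let us start at the reactant end of the path, with the reaction as drawn in front of you: `O=c1o[cH:2][cH:6][cH:7][c:4]1Cl.c1coc([C:1]#[CH:3])n1>>O=C1O[C@H:2]2[CH:6]=[CH:7][C@:4]1(Cl)[C:1](c1ncco1)=[CH:3]2`. The step drawn here, read from left to right, is a Diels-Alder reaction of a 2-pyrone with an alkyne.

Take the left-hand partner. You have a six-membered ring with one ring oxygen and, joined to that oxygen, a carbonyl carbon. Walk round the ring from the oxygen the other way and you meet C2, which carries a hydrogen, then C6, then C7, then C4, which carries the chlorine and closes the circuit at the carbonyl carbon. Now the right-hand partner. It is an alkyne with a hydrogen on C3, while C1 carries a five-membered ring that holds one oxygen and one nitrogen, attached through the carbon between those two atoms.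

What has to happen? You can read it off the right-hand side of the drawing. Two bonds form: C4-C1 and C2-C3. The ring oxygen stays on C2 and the carbonyl carbon stays on C4, so the ester unit ends up as a bridge across a new ring made of C2, C6, C7, C4, C1 and C3. The chlorine stays on C4, and the five-membered ring stays on C1. C7-C6 rises to a double bond. C4-C7 drops to a single bond, and so does C6-C2. C1-C3 drops from a triple to a double bond.

Two conventions now, and then we walk. Unless something else is named, an energy here is an electronic energy at B3LYP-D3(BJ)/def2-SVP in the gas phase, and a barrier is counted from the complex of the two partners. Also, by bond order is meant the Wiberg bond order in the IAO basis.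

Where does the transition state lie? The transition state lies at 29% of the stretch of the path in which the bonds change. Look at C2 and C3 there, and at C4 and C1: 29% into the stretch of the path in which the bonds change, the electronic energy at B3LYP-D3(BJ)/def2-SVP in the gas phase stands at 23.7 kcal/mol above the complex of the two partners; C4-C1 is 2.71 Å long (bond order 0.15), C2-C3 is 1.95 Å long (0.48).

How high is that climb? The climb comes out as a 23.7 kcal/mol barrier in electronic energy above the complex of the two partners at B3LYP-D3(BJ)/def2-SVP in the gas phase. Right beside it stands a 28.5 kcal/mol barrier in electronic energy above the complex of the two partners at ωB97M-V/def2-TZVP//B3LYP-D3(BJ)/def2-SVP in the gas phase.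

You have two new bonds to compare, C2-C3 and C4-C1. Do they change together or one after the other? Along the path C4-C1 lags behind C2-C3. Follow each of them along the stretch: C2-C3 reaches half of its change at 30% of the stretch of the path in which the bonds change, and C4-C1 reaches half of its change at 65% of that stretch. Along the path the bonds change in one stage.

Now go to C4 and C1 once more, with C2 and C3 beside them: 98% into the stretch of the path in which the bonds change, the electronic energy at B3LYP-D3(BJ)/def2-SVP in the gas phase stands at 13.5 kcal/mol below the complex of the two partners; C4-C1 is 1.65 Å long (bond order 0.87), C2-C3 is 1.53 Å long (0.98).

Mind you, the point at 98% of that stretch is not the path's end: its energy stands 13.4 kcal/mol above the minimum at the product end of the path. For the step, the calculation gives a -26.9 kcal/mol reaction energy in electronic energy between the minima at the two ends of the path at B3LYP-D3(BJ)/def2-SVP in the gas phase.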